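Two new bonds have to be made between `c1ccc([N+:2](=[CH2:5])[O-:8])cc1` and `Fc1ccc([C:3]#[CH:4])cc1`: one from C5 and one from O8, each to a carbon of the triple bond C3-C4. In the molecule that brings C5 and O8, C5 carries two hydrogens and is doubly bonded to N2. N2 holds the phenyl ring and a formal positive charge, and O8 holds a formal negative charge. In the partner, C3 carries the para-fluorophenyl ring and C4 carries one hydrogen. The two ends of the triple bond differ, and this opens a fork with two pairings.

One pairing is drawn as `c1ccc([N+:2](=[CH2:5])[O-:8])cc1.Fc1ccc([C:3]#[CH:4])cc1>>Fc1ccc([C:3]2=[CH:4][O:8][N:2](c3ccccc3)[CH2:5]2)cc1`. Here C5-C3 and O8-C4 form, and the name of this route is the substituted carbon at carbon path. It ends in `Fc1ccc([C:3]2=[CH:4][O:8][N:2](c3ccccc3)[CH2:5]2)cc1`, where O8 is bonded to N2 and to the hydrogen-bearing C4. The other pairing is drawn as `c1ccc([N+:2](=[CH2:5])[O-:8])cc1.Fc1ccc([C:3]#[CH:4])cc1>>Fc1ccc([C:3]2=[CH:4][CH2:5][N:2](c3ccccc3)[O:8]2)cc1`. Here C5-C4 and O8-C3 form, and this route is the substituted carbon at oxygen path. It ends in `Fc1ccc([C:3]2=[CH:4][CH2:5][N:2](c3ccccc3)[O:8]2)cc1`, where O8 is bonded to N2 and to the ring-bearing C3. Each product contains a five-membered ring made of N2, O8, C5, C3 and C4. On either route C5-N2 drops to a single bond, C3-C4 drops to a double bond, and the formal charges on N2 and O8 are gone.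

Throughout, the bond orders are of Wiberg's kind, in the IAO basis and the charges are IAO charges, at B3LYP-D3(BJ)/def2-SVP. How far have the new bonds come at each saddle point, how high is each barrier, and how is charge placed on the reacting atoms?

Both saddle points have the reacting atoms in a ring of five atoms. The optimised structure of the one pairing shows 2.25 Å for C5-C3 and 2.08 Å for O8-C4 at the transition state of the substituted carbon at carbon path. How do these two bonds stand against each other? At the transition state of the substituted carbon at carbon path, C5-C3 and O8-C4 are about equally far along. The other pairing has 2.18 Å for C5-C4 and 2.29 Å for O8-C3 at the transition state of the substituted carbon at oxygen path. And where do the saddle points lie along their paths? In the calculation, the transition state is early in both paths.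

Now the heights of these two structures: energies are given in electronic energy at ωB97M-V/def2-TZVP//B3LYP-D3(BJ)/def2-SVP in the gas phase and a barrier is counted from the separated molecules, unless something else is named. Set side by side, going from the substituted carbon at carbon path to the substituted carbon at oxygen path lowers the barrier in electronic energy above the separated molecules at ωB97M-V/def2-TZVP//B3LYP-D3(BJ)/def2-SVP in the gas phase by 2.0 kcal/mol, from 11.1 kcal/mol to 9.1 kcal/mol. Of the two routes, the substituted carbon at oxygen path is favoured over the substituted carbon at carbon path, of the paths computed. For the two ring products, the reaction energy in electronic energy between the separate, relaxed molecules of the two sides at ωB97M-V/def2-TZVP//B3LYP-D3(BJ)/def2-SVP in the gas phase on the substituted carbon at carbon path, -52.5 kcal/mol, is higher than that on the substituted carbon at oxygen path, -54.3 kcal/mol.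

What distinguishes the two saddle points on the reacting atoms? C5 is the carbon that bonds to the triple bond on each route, and for this atom the charge on C5 at the transition state of the substituted carbon at carbon path, -0.18 e, and that at the transition state of the substituted carbon at oxygen path, -0.19 e, are about the same. O8 comes next: the charge on O8 at the transition state of the substituted carbon at carbon path, -0.42 e, is more positive than that at the transition state of the substituted carbon at oxygen path, -0.46 e. The two carbons of the triple bond remain. The optimised structure of the one pairing has C3 with a charge of -0.09 e at the transition state of the substituted carbon at carbon path and C4 with a charge of -0.14 e. The other pairing has C3 with a charge of 0.01 e at the transition state of the substituted carbon at oxygen path and C4 with a charge of -0.25 e.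

A second pair of barriers stands beside the ones above: the barrier in electronic energy above the separated molecules at B3LYP-D3(BJ)/def2-SVP in the gas phase on the substituted carbon at carbon path, 6.3 kcal/mol, is higher than that on the substituted carbon at oxygen path, 3.8 kcal/mol.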